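`CO[C:3](OC)=[C:7]=O.C[C:9]#[CH:8]>>CO[C:3]1(OC)[C:7](=O)[C:9](C)=[CH:8]1`

`CC(=O)OC[C:3](COC(C)=O)=[C:7]=O.C[C:9]#[CH:8]>>CC(=O)OC[C:3]1(COC(C)=O)[C:7](=O)[C:9](C)=[CH:8]1`

Taken from left to right as drawn, the one reaction is a [2+2] cycloaddition of a ketene with an alkyne to a cyclobutenone and so is the other.

The methoxy member and the acetoxymethyl member share one partner, the alkyne, and one set of reacting atoms. On the left-hand side of each stand two molecules: the alkyne, whose C8 bears a hydrogen and whose C9 bears a methyl group, and a ketene, in which C3 is doubly bonded to C7 and C7 is doubly bonded to oxygen. On the right-hand side of each stands one molecule, a cyclobutenone, with a ring of four carbon atoms. That side has two bonds that the left-hand side lacks: C3-C8 and C7-C9 are new bonds, both drawn single. No bond between labelled atoms is gone. C3-C7, double on the left, is a single bond on the right; C9-C8, triple on the left, is a double bond on the right. C7 is now the carbonyl carbon of the ring.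

One group is changed between the members, and it stands twice on C3. In the methoxy member, C3 carries two methoxy groups, each attached through its oxygen. In the acetoxymethyl member, C3 carries two acetoxymethyl groups, each attached through its methylene carbon, which bears the ester oxygen. On the left-hand side the group sits on the ketene carbon C3, and on the right-hand side on the ring carbon C3, bonded to C7 and C8: in both cases on an atom whose bonds change.

Either member's reaction energy is a difference between the separate, relaxed molecules of the two sides: right-hand side less left-hand side; lower means more negative or less positive, and a lower member is named only where the two differ by more than 1.0 kcal/mol; the four reaction energies are computed at B3LYP-D3(BJ)/def2-SVP for the gas phase; the same structures, optimised at B3LYP-D3(BJ)/def2-SVP, are used for both kinds of energy, and the harmonic frequencies come from that level; the conditions behind a free energy are an ideal gas at 1 atm for each molecule, and 298.15 K; two molecules end as one in both reactions: translation and rotation are given up for vibration, a loss of entropy that the free energy counts and the electronic energy does not.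

The methoxy member has a reaction energy of -59.7 kcal/mol in electronic energy, the acetoxymethyl member one of -44.5 kcal/mol: a difference of 15.2 kcal/mol, and the methoxy member lies lower.

In free energy, -44.1 kcal/mol is computed as the reaction energy of the methoxy member, -28.9 kcal/mol as that of the acetoxymethyl member: the methoxy member is lower in reaction energy by 15.2 kcal/mol.

The difference, the acetoxymethyl member's reaction energy less the methoxy member's, is what a formal exchange would cost or give: the acetoxymethyl member's reaction forwards together with the methoxy member's backwards.

The methoxy member's reaction energy shifts by +15.6 kcal/mol between electronic energy and free energy; the acetoxymethyl member's shifts by +15.6 kcal/mol: the difference stays at +15.2 kcal/mol, the same to the tenth.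

From 55 reactions of this class 63 pairs were formed and counted: 0.6 kcal/mol is the median size of a difference's change, 15.6 kcal/mol that of a reaction energy's shift; in eight pairs out of ten the change is 1.5 kcal/mol or less; 57 pairs can be ranked in electronic energy, and in free energy the ranking is unchanged in 54, reversed in none and lost, as too close, in 3; that count includes this pair.

On a further pair from this class, the difference in electronic energy is kept as the estimate in free energy, with 1.5 kcal/mol either way covering eight cases out of ten; the ranking is kept in 54 of 57 ranked pairs; single reaction energies are shifted at least twice as much, 15.6 kcal/mol against 0.6 kcal/mol in the median; whether the harmonic treatment is right in itself, these counts do not say.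

The rule holds exactly here: the difference is the same to the tenth at both settings; and the methoxy member keeps the lower reaction energy from electronic energy to free energy.

How often such an estimate holds was counted on some computed cases of the class; for further cases it may hold less often.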